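Let me look at what sits where. I take the 2-furyl case as my drawing: `[CH2:1]=[S+:8][O-:3].O=C(c1ccco1)[CH:4]=[CH2:2]>>O=C(c1ccco1)[C@@H:4]1[O:3][S:8][CH2:1][CH2:2]1`. On the left stands `[CH2:1]=[S+:8][O-:3]`. C1 is doubly bonded to S8, and O3 hangs on S8. S8 carries the plus charge and O3 carries the minus charge. On the right stands `[CH2:2]=[CH:4]C(=O)c1ccco1`. Its methylene end is C2, doubly bonded to C4. C4 sits next to the carbonyl carbon, and the 2-furyl group sits on the other side of that carbon.

Now the bonds. Two bonds form: C1-C2 and O3-C4. Nothing breaks as drawn. C1-S8 drops to a single bond. C2-C4 drops to a single bond too. The reacting atoms C1, C2, C4, O3 and S8 form a ring of five atoms at the transition state. I can check that against the product, `O=C(c1ccco1)[C@H:4]1[CH2:2][CH2:1][S:8][O:3]1`. There C4 keeps the carbonyl carbon and also holds O3. S8 links O3 to C1, and C1 links on to C2.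

What changes from member to member? One group only. The small partner is the same all the way through. The other ketones are `C=CC(=O)[CH:4]=[CH2:2]`, `[CH2:2]=[CH:4]C(=O)C1CC1`, `[CH2:2]=[CH:4]C(=O)C(C)C` and `[CH2:2]=[CH:4]C(=O)C(C)(C)C`. These are the vinyl, cyclopropyl, isopropyl and tert-butyl members. In each, the varied group stands on the carbonyl carbon, so it touches no reacting atom directly. The carbonyl carbon lies between that group and C4.

I sort them by the atom that makes the attachment. The 2-furyl and vinyl groups attach through a doubly bonded carbon. The cyclopropyl, isopropyl and tert-butyl groups attach through a carbon with single bonds alone. The cyclopropyl group ties that carbon into a ring of three atoms. The isopropyl group puts two methyl groups on it, and the tert-butyl group puts three.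

What should the barriers do? The forecaster reasoned that the barrier would depend mainly on how electron-poor C2 would be. It thought that the ketone would also pay something for the s-cis arrangement. The forecaster expected that the vinyl member would have the lowest barrier. Its second alkene should extend the acceptor and should pull density from C2. The tert-butyl member should come next. The forecaster reasoned that this group would leave the free ketone ready for the s-cis arrangement. The isopropyl member should sit a little above that, since it would be less prepared. The cyclopropyl and 2-furyl groups were expected to feed density through the carbonyl on to C2. The forecaster judged that the 2-furyl group would be the stronger donor and would give the highest barrier. The cyclopropyl member should stand just below it.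

Now the energies. The level is ωB97M-V/def2-TZVP//B3LYP-D3(BJ)/def2-SVP in the gas phase and the energies are given in electronic energy, unless something else is named; a barrier is counted from the separated molecules. The blind forecast that the barriers would rise in the order the vinyl member, the tert-butyl member, the isopropyl member, the cyclopropyl member and the 2-furyl member stays open: the calculation does not settle it: in rising order of the barrier in electronic energy above the separated molecules at ωB97M-V/def2-TZVP//B3LYP-D3(BJ)/def2-SVP in the gas phase: the isopropyl member, 14.0 kcal/mol, and the tert-butyl member, 14.0 kcal/mol, and the vinyl member, 14.4 kcal/mol, and the cyclopropyl member, 14.5 kcal/mol, and the 2-furyl member, 14.8 kcal/mol, about the same.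

I keep the spread in view. The series spans a range of 0.8 kcal/mol between the lowest and the highest value of the barrier in electronic energy above the separated molecules at ωB97M-V/def2-TZVP//B3LYP-D3(BJ)/def2-SVP in the gas phase in the series. The other set of barriers in the calculation spans a range of 1.5 kcal/mol between the lowest and the highest value of the barrier in electronic energy above the separated molecules at B3LYP-D3(BJ)/def2-SVP in the gas phase in the series.

Next quantity: what does the ring closure give back, member by member? In rising order of the reaction energy in electronic energy between the separate, relaxed molecules of the two sides at ωB97M-V/def2-TZVP//B3LYP-D3(BJ)/def2-SVP in the gas phase: the cyclopropyl member, -37.4 kcal/mol, and the isopropyl member, -37.4 kcal/mol, and the vinyl member, -37.1 kcal/mol, about the same; the tert-butyl member, -35.9 kcal/mol, and the 2-furyl member, -35.4 kcal/mol, about the same.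

Now the saddle point itself. I fix my terms here: the bond orders are of Wiberg's kind, in the IAO basis and the charges are IAO charges, at B3LYP-D3(BJ)/def2-SVP. Where on the path does each member stand? The transition state is early in all five members. I want that member by member. The two forming bonds have made 34% of their change in bond order on average at the transition state of the 2-furyl member, and the two forming bonds have made 34% of their change in bond order on average at the transition state of the vinyl member. The two forming bonds have made 35% of their change in bond order on average at the transition state of the cyclopropyl member, and the two forming bonds have made 35% of their change in bond order on average at the transition state of the isopropyl member. The two forming bonds have made 34% of their change in bond order on average at the transition state of the tert-butyl member.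

How evenly do the two new bonds change? For the groups attached through a doubly bonded carbon, the calculation has a synchronicity of 0.66 at the transition state of the 2-furyl member and a synchronicity of 0.65 at the transition state of the vinyl member. The cyclopropyl group brings a synchronicity of 0.67 at the transition state of the cyclopropyl member. The two groups with methyl branches bring a synchronicity of 0.68 at the transition state of the isopropyl member and a synchronicity of 0.66 at the transition state of the tert-butyl member.

One thing remains for me to ask. Which of the two new bonds has moved on at each saddle point? At the transition state of the 2-furyl member, O3-C4 is less advanced than C1-C2, and C1-C2 is further along than O3-C4 at the transition state of the vinyl member. At the transition state of the cyclopropyl member, C1-C2 is further along than O3-C4, and at the transition state of the isopropyl member, O3-C4 is less advanced than C1-C2. C1-C2 is further along than O3-C4 at the transition state of the tert-butyl member.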